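The structures in `C[C-:9]([CH:3]=[CH2:6])[N+:5]#[C:1]c1cccc(C#N)c1>>C[C:9]1=[CH:3][CH2:6][C:1](c2cccc(C#N)c2)=[N:5]1` place a cyanophenyl group on C1, with the cyano group meta on the phenyl ring, and C1 is joined to the positively charged N5. On the other side of N5 stands the formally negative C9. This carbon bears a methyl group and a vinyl group made up of C3 and C6, with C6 as the methylene end. The step drawn here, read from left to right, is a 1,5-electrocyclisation of a C-vinyl nitrile ylide. The product contains a five-membered ring, and the methyl and aryl groups stay outside it as substituents. C1-C6 is the new bond that closes this ring, and no bond breaks. In the same step, C9-C3 rises to a double bond, C3-C6 drops to a single bond and C1-N5 drops from a triple to a double bond. Three questions are open. How far has the new bond come at the transition state? What has happened by then to the bonds around it? What happens to the charge on the two carbons that are joining?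

The charges are IAO charges and the bond orders are of Wiberg's kind, in the IAO basis, at B3LYP-D3(BJ)/def2-SVP. The path runs in one stage. The transition state has C1-C6 at 2.46 Å at the transition state, and the path ends with C1-C6 at 1.51 Å at the product end of the path. At the saddle point the new bond shows a bond order of 0.31 for C1-C6 at the transition state. C1-C6 stands at 24% of its change in bond order. Elsewhere in the forming ring, the same structure has a bond order of 1.30 for C9-C3, a bond order of 1.60 for C3-C6 and a bond order of 1.39 for C9-N5. This is an early transition state. On the carbon that carries the aryl group, the calculation has -0.07 e on C1 at the reactant end of the path and 0.01 e on C1 at the transition state. The methylene end has -0.29 e on C6 at the reactant end of the path and -0.31 e on C6 at the transition state.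

How high is the climb to this saddle point, and where does the step end? What follows is free energy (harmonic, 1 atm) at ωB97M-V/def2-TZVP on geometries from B3LYP-D3(BJ)/def2-SVP in the gas phase, with each barrier counted from the reactant at its lowest located minimum, wherever nothing else is named. The climb comes out as a 9.9 kcal/mol barrier at ωB97M-V/def2-TZVP//B3LYP-D3(BJ)/def2-SVP in the gas phase, in free energy (harmonic, 1 atm), above the reactant at its lowest located minimum. The step closes the ring with a reaction energy of -49.2 kcal/mol at ωB97M-V/def2-TZVP//B3LYP-D3(BJ)/def2-SVP in the gas phase, in free energy (harmonic, 1 atm), between the reactant and the product, each at its lowest located minimum.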